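`[H]/[N:2]=[C:1](\C)[CH2:7][C:3](C)(O)[OH:10]`

Student: Which bonds change in each of these two computed steps, and how high do the saddle points lie?

Tutor: Let us take the opening step and its bonds: in step 1 N2-H10 forms and O10-H10 and C3-C7 break. To see what that leaves behind, look at the starting molecule, `[H]/N=C(\C)CC(C)(O)O`, or with labels `[H]/[N:2]=[C:1](\C)[CH2:7][C:3](C)([OH:10])[OH:5]`. It is an open chain of atoms. C1 is the imine carbon, double-bonded to N2 and carrying a methyl group. The methylene carbon C7 joins C1 to C3. C3 carries a methyl group and two hydroxyl groups, one with O5 and one with O10, and H10 sits on O10. Count round the skeleton: N2, C1, C7, C3, O10, H10. Those six atoms are the ring that the reacting atoms form at the saddle point.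

Now read the product side. C3-C7 breaks, and the skeleton splits into two molecules. The part with C3 keeps its methyl group and both oxygens. O10-H10 is lost, and C3-O10 rises to a double bond. That molecule is `C[C:3](=[O:10])[OH:5]`, acetic acid, with O5 as its hydroxyl oxygen. The part with C1 keeps N2, C7 and a methyl group. N2-H10 is a new bond, which makes N2 an amino nitrogen. C7-C1 rises to a double bond, and C1-N2 drops to a single bond. That molecule is `[CH2:7]=[C:1](C)[NH2:2]`, an enamine in which C7 is a methylene end.

A word on terms is needed here: by bond order is meant the Wiberg bond order in the IAO basis, by charge the IAO charge, at B3LYP-D3(BJ)/def2-SVP on the data set's geometries. How far has each of the three bonds come at the saddle point? The optimised structure has N2-H10 at 1.07 Å and O10-H10 at 1.64 Å and C3-C7 at 1.81 Å at the saddle point of step 1. In bond orders the calculation finds N2-H10 with a bond order of 0.73, O10-H10 with a bond order of 0.16 and C3-C7 with a bond order of 0.61. The three bonds that change only their order show C3-O10 with a bond order of 1.36, C7-C1 with a bond order of 1.23 and C1-N2 with a bond order of 1.49.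

Labels run through the whole chain; which of several like atoms carries a label into the next step is our convention and no finding.

Now the second step: in step 2 C3-C7 and O5-C1 form and C3-O5 breaks. Its reactant side is the pair just drawn, with labels `C[C:3](=[O:10])[OH:5]` and `C[C:1]([NH2:2])=[CH2:7]`. In the acid, C3 bears the carbonyl oxygen O10 and the hydroxyl oxygen O5. In the enamine, C7 is the methylene end of the double bond, and C1 is the carbon that bears N2 and a methyl group. The four reacting atoms C3, C7, C1 and O5 form a ring at the saddle point.

The product is `CC(=O)C[C@@](C)(N)O`, with labels `C[C@:1]([NH2:2])([OH:5])[CH2:7][C:3](C)=[O:10]`. Read the changes off the drawing one by one. C3-C7 is a new bond, and two molecules have become one open chain. C3-O5 is lost, which leaves C3 with its methyl group, C7 and the double-bonded O10: a ketone carbonyl. O5-C1 is a new bond, and C1-C7 drops to a single bond. C1 now holds four different groups: a methyl group, the amino group with N2, the hydroxyl group with O5, and C7. It is a stereocentre, and the drawing fixes one configuration.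

Which of the two new bonds has come further at this saddle point? The computed geometry shows C3-C7 at 1.62 Å and O5-C1 at 2.19 Å and C3-O5 at 1.71 Å at the saddle point of step 2. The bond orders there are C3-C7 with a bond order of 0.81, O5-C1 with a bond order of 0.20 and C3-O5 with a bond order of 0.56. The carbon-carbon bond of the enamine appears as C1-C7 with a bond order of 1.07.

From the first structure to the last, by the labels: N2-H10 and O5-C1 are there at the end and were not at the start; O10-H10 and C3-O5 were there at the start and are not at the end; C3-C7 breaks and forms again on the way.

That is the chemistry. Two questions stay open. How sure is the tie between each saddle point and the two sides drawn for it? And is there some other chain of steps between these structures?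

Now to the heights you asked about.

A barrier counts from the side before its step, each molecule optimised on its own; all energies are electronic energies, without zero-point or thermal corrections, at B3LYP-D3/TZVP in the gas phase. The RGD1 data set reports no path followed from any of these saddle points at a DFT level: it tied each to its reaction by a trained classifier; the energies, at B3LYP-D3/TZVP, are the set's; the bond orders and charges, at B3LYP-D3(BJ)/def2-SVP on its geometries, are ours. Each step is an entry of its own in the data set; we have joined them: one entry's product side is the next entry's reactant side, and its energies in the two entries agree within 0.05 kcal/mol. Whether a molecule would take this road, the numbers do not say. The profile in kcal/mol, heights counted from the starting molecule: step 1, a barrier of 22.1 to a saddle point at 22.1, products at 7.3; step 2, a barrier of 29.4 to a saddle point at 36.7, product at -3.9.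

How is such a height made? Here it is laid out for one step: the products of step 1 lie 7.3 kcal/mol above the starting molecule; step 2's barrier is 29.4 kcal/mol; so its saddle point lies 36.7 kcal/mol above the starting molecule. On the top of the profile: the highest point of this chain is the saddle point of step 2, 36.7 kcal/mol above the starting molecule. The largest rise from a point of this chain to a later saddle point is 36.7 kcal/mol, from the starting molecule to the saddle point of step 2. On where it all finishes: this chain ends 3.9 kcal/mol below the starting molecule. Stand at the acid and the enamine and look both ways: from the products of step 1 the way back is lower than the way on: 14.8 kcal/mol back over step 1's saddle point, 29.4 kcal/mol on over step 2's. And on setting the two steps side by side: the largest barrier is step 2's, 29.4 kcal/mol; the largest rise, 36.7 kcal/mol, runs from the starting molecule to step 2's saddle point; both end at that saddle point: judged by electronic energy, no step of this chain is called the slowest.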